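For the step `Brc1ccc([C:6]#[N+:8][S-:2])cc1.CC(C)(C)[C:4]#[CH:1]>>CC(C)(C)[c:4]1[s:2][n:8][c:6](-c2ccc(Br)cc2)[cH:1]1`, how high is the barrier, how long are the two forming bonds at the transition state, and where along the path does that transition state stand?

Seeing the structures, the forecaster thought of a dipole whose terminal sulfur and nitrile carbon would add across the carbon-carbon triple bond of the other molecule. As drawn, from left to right, this step is a 1,3-dipolar cycloaddition of a nitrile sulfide to an alkyne. Partner A is `[S-:2][N+:8]#[C:6]c1ccc(Br)cc1`, which bears S2, C6 and N8, and partner B is `[CH:1]#[C:4]C(C)(C)C`, which bears C1 and C4.

The drawing settles the connections. In partner A, a triple bond joins C6 to N8, N8 bears a formal positive charge, S2 bears a formal negative charge, and the bromophenyl group stands on C6. In partner B, a triple bond joins C1 to C4, the tert-butyl group stands on C4, and C1 carries a hydrogen. Two bonds form, C6-C1 and S2-C4. The drawn product holds a five-membered ring.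

The forecaster reasoned that this dipole was unstable and high in energy. Its small orbital gap to the alkyne should keep the barrier low. The forecaster expected a large release of energy as the ring closed, and it inferred an early transition state from that. The forecaster expected C6-C1 to be the tighter contact at that point. It reasoned that S2-C4 would be the longer and softer bond in the product, and it pictured S2-C4 as still quite stretched at the transition state.

Geometry comes next. The optimised saddle point has a single imaginary frequency of 352i cm-1. Across that saddle point the calculation has a C6-C1 distance of 2.25 Å at the transition state. The forecast of 2.25 Å for C6-C1 came out exactly right, which counts as a hit. The sulfur end of the dipole shows an S2-C4 distance of 2.93 Å. The forecast of 2.55 Å for S2-C4 came out 0.38 Å too short. The ring closes with a C6-C1 distance of 1.44 Å at the product end of the path and an S2-C4 distance of 1.74 Å.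

Now the motion across the saddle point. Of the stretching of the two forming bonds in the imaginary mode, C6-C1 makes up 80%, and of the stretching of the two forming bonds in the imaginary mode, S2-C4 makes up 20%.

How far have the bonds come? By bond order is meant the Wiberg bond order in the IAO basis, by charge the IAO charge, at B3LYP-D3(BJ)/def2-SVP. The saddle point carries a C6-C1 bond order of 0.25 at the transition state and an S2-C4 bond order of 0.18. The two bonds drawn triple in the reactants stand at a C6-N8 bond order of 2.15 and a C1-C4 bond order of 2.62. On the way to the ring, C6-C1 has covered 20% of the way to its product bond order, and S2-C4 has covered 16% of the way to its product bond order. The two forming bonds have made 18% of their change in bond order on average, with a synchronicity of 0.87 at the transition state. Along the path the bonds change in one stage. The blind forecast that the transition state would be early holds: this is an early transition state.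

Charge is the next thing to read. The path opens with S2 with a charge of -0.09 e at the reactant end of the path and reaches S2 with a charge of 0.00 e at the transition state. The tally between the partners stands at a net charge of 0.01 e on partner A at the transition state and a net charge of -0.01 e on partner B at the transition state.

Energy is the remaining question. Energies are given in electronic energy at M06-2X/def2-TZVP//B3LYP-D3(BJ)/def2-SVP in the gas phase, unless something else is named, and a barrier is counted from the separated molecules. Across the whole step the calculation gives a -80.5 kcal/mol reaction energy in electronic energy between the separate, relaxed molecules of the two sides at M06-2X/def2-TZVP//B3LYP-D3(BJ)/def2-SVP in the gas phase.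

The orbitals of the two molecules come before the climb. Partner A has the HOMO of partner A at -5.9 eV at B3LYP-D3(BJ)/def2-SVP and the LUMO of partner A at -2.2 eV at B3LYP-D3(BJ)/def2-SVP. Partner B has the HOMO of partner B at -7.3 eV at B3LYP-D3(BJ)/def2-SVP and the LUMO of partner B at 1.3 eV at B3LYP-D3(BJ)/def2-SVP. Pairing these orbitals across the two partners, the gap from the HOMO of partner A to the LUMO of partner B at B3LYP-D3(BJ)/def2-SVP, 7.2 eV, is larger than the gap from the HOMO of partner B to the LUMO of partner A at B3LYP-D3(BJ)/def2-SVP, 5.1 eV.

Shaping the two partners for the saddle point has its price, and the contact between them pays part of it back. The 12.6 kcal/mol of electronic energy to distort partner A, the 8.1 kcal/mol of electronic energy to distort partner B and the electronic interaction energy of -14.3 kcal/mol between them add up to the barrier of 6.4 kcal/mol in electronic energy above the separated molecules at B3LYP-D3(BJ)/def2-SVP in the gas phase.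

Solvent enters as a correction to that climb. Going from the gas phase to the SMD (solvation model based on density) continuum model of toluene at B3LYP-D3(BJ)/def2-SVP, in electronic energy, raises the barrier, counted from the separated molecules, by 2.5 kcal/mol. Going from the gas phase to the SMD (solvation model based on density) continuum model of acetonitrile at B3LYP-D3(BJ)/def2-SVP, in electronic energy, raises the barrier, counted from the separated molecules, by 3.2 kcal/mol.

Back in the gas phase, the functionals can be set side by side. On the geometries optimised at B3LYP-D3(BJ)/def2-SVP, the saddle point's and those of the minima on both sides, the barrier in electronic energy above the separated molecules in the gas phase comes to 6.4 kcal/mol at B3LYP-D3(BJ)/def2-SVP, 8.4 kcal/mol at PBE0-D3(BJ)/def2-TZVP, 11.1 kcal/mol at ωB97M-V/def2-TZVP, 13.3 kcal/mol at ωB97X-D/def2-TZVP and 12.9 kcal/mol at M06-2X/def2-TZVP. The blind forecast of 12.0 kcal/mol for the barrier in electronic energy above the separated molecules at M06-2X/def2-TZVP//B3LYP-D3(BJ)/def2-SVP in the gas phase came out 0.9 kcal/mol too low, which counts as a hit.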